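`[H]/N=C1/[C-:3](C)[CH2:8][N+:5]1=[CH2:4]`

Bonds to watch: C8-N5 and C3-C8, in the step `[H]/N=C1/[C-:3](C)[CH2:8][N+:5]1=[CH2:4]>>[H]/N=C(/[C:3](C)=[CH2:8])[N:5]=[CH2:4]`. Sorted by what happens to the bonds, this step stands with steps that start from one molecule, from a public data set, recomputed at one level, in which likewise a carbon-nitrogen bond breaks and a carbon-carbon single bond becomes a double bond. The sorting looks at the changing bonds and at which of them share an atom, at nothing beyond in the molecule; the members hold up to 10 non-hydrogen atoms.

The reactant is one molecule, neutral overall, drawn with two formal charges of opposite sign. Its core is a four-membered ring of C3, C8, N5 and one unlabelled carbon. That unlabelled carbon links C3 to N5 and bears an exocyclic imine group, whose nitrogen carries one hydrogen. C3 holds the formal negative charge and bears a methyl group, so its three carbon neighbours are the unlabelled ring carbon, C8 and the methyl carbon. C8 is a ring methylene, bonded to C3 and N5. N5 holds the formal positive charge and has three neighbours: the unlabelled ring carbon, C8 and C4, a methylene end joined to it by a double bond.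

C8-N5 breaks, which opens the ring, and C3-C8 rises to a double bond. The product is an open chain with both formal charges gone: C3 now bears the methyl group and, through the new double bond, C8 as a terminal methylene, while N5 is a neutral imine nitrogen with two neighbours, the imine carbon and C4.

The two barriers are taken from the minimum at the reactant end of the path; one level serves throughout, B3LYP-D3(BJ)/def2-SVP in the gas phase, for geometries and harmonic frequencies too; in this class one molecule passes through the saddle point. No vibration is ever at rest; what all of them keep at absolute zero is the zero-point energy, and its change enters the barrier. This step's barrier: 13.8 kcal/mol in electronic energy, 13.0 kcal/mol with zero-point energy; the correction is -0.8 kcal/mol. 74 steps of the class are counted: their median correction is -1.1 kcal/mol, and four of five run from -1.4 kcal/mol to -0.7 kcal/mol; this step's correction lies inside that range. The rule to carry over: electronic barrier less 1.1 kcal/mol gives the barrier with zero-point energy, within 0.4 kcal/mol for at least four in five counted steps. Here: 12.7 kcal/mol with the median correction, 13.0 kcal/mol by the calculation: 0.3 kcal/mol apart, inside the margin.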